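Start with the drawing of the starting material, `CC[C@@H:4]1[O:2]CC[CH2:8]1`. It is a saturated ring of five atoms, four carbons and the oxygen O2. C4 is the ring carbon next to O2; it carries an ethyl group and the hydrogen H4, and its other ring neighbour is the methylene C8. The product, `CC[C-:4]=[O+:2]CC[CH3:8]`, is an open chain. O2 now holds a propyl group on one side and C4 on the other, and the drawing puts a formal negative charge on C4 and a formal positive charge on O2.

What has to happen between the two drawings can be read atom by atom. C4-C8 breaks, and with that the ring opens. C4-H4 breaks as well. C8-H4 forms, so the former ring methylene ends up as the methyl end of the propyl chain. C4-O2 rises to a double bond. C4 keeps its ethyl group and its link to O2 and gives up both the hydrogen and the ring carbon. At the saddle point C4, C8 and H4 make up a ring of three atoms, while the changing bond C4-O2 lies outside that ring.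

For a chemist who wants to quote a number for this step, two questions are open. How high is the barrier? And how far does the figure depend on the level named beside it? The saddle point and the minima on both sides were optimised at B3LYP-D3(BJ)/def2-SVP; each other level is a single point on those structures. On conventions: barriers are counted from the minimum at the reactant end of the path; unless something else is named they are given in electronic energy, in the gas phase, at B3LYP-D3(BJ)/def2-SVP.

The shifts come ahead of the barriers, and the same-named level with the same basis set opens the list. Set against B3LYP-D3(BJ)/def2-SVP, B3LYP/def2-SVP//B3LYP-D3(BJ)/def2-SVP moves the barrier, counted from the minimum at the reactant end of the path, by 0.8 kcal/mol, which counts as about the same, both in electronic energy in the gas phase. Next is a level with another name and another basis set. Set against B3LYP-D3(BJ)/def2-SVP, M06-2X/def2-TZVP//B3LYP-D3(BJ)/def2-SVP raises the barrier, counted from the minimum at the reactant end of the path, by 2.7 kcal/mol, both in electronic energy in the gas phase. The remaining level closes the list. Set against B3LYP-D3(BJ)/def2-SVP, ωB97M-V/def2-TZVP//B3LYP-D3(BJ)/def2-SVP raises the barrier, counted from the minimum at the reactant end of the path, by 2.7 kcal/mol, both in electronic energy in the gas phase.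

Now the barriers, in that order of levels. For this ring opening with its hydrogen shift, keeping the structures of the saddle point and of the minima on both sides as B3LYP-D3(BJ)/def2-SVP gave them, the barrier in electronic energy above the minimum at the reactant end of the path in the gas phase is 85.3 kcal/mol at B3LYP-D3(BJ)/def2-SVP, 86.1 kcal/mol at B3LYP/def2-SVP, 88.0 kcal/mol at M06-2X/def2-TZVP and 88.0 kcal/mol at ωB97M-V/def2-TZVP.

What does the open chain cost relative to the ring? At the geometry's own level the calculation finds a reaction energy of 64.4 kcal/mol in electronic energy between the minima at the two ends of the path at B3LYP-D3(BJ)/def2-SVP in the gas phase. The single points then give a reaction energy of 63.5 kcal/mol in electronic energy between the minima at the two ends of the path at B3LYP/def2-SVP//B3LYP-D3(BJ)/def2-SVP in the gas phase, a reaction energy of 64.3 kcal/mol in electronic energy between the minima at the two ends of the path at M06-2X/def2-TZVP//B3LYP-D3(BJ)/def2-SVP in the gas phase and a reaction energy of 63.7 kcal/mol in electronic energy between the minima at the two ends of the path at ωB97M-V/def2-TZVP//B3LYP-D3(BJ)/def2-SVP in the gas phase.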